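`C[c:4]1[n:1][n:3](-c2cccc(-c3ccncc3)c2)[c:6](=O)[o:5]1`

In the reactant, C4 carries a methyl group and N3 carries an aryl group: a phenylene ring with a pyridyl group attached meta to N3, the pyridyl group being joined through the carbon opposite its nitrogen. C6 is a carbonyl carbon with an unlabelled exocyclic oxygen, N1 bears no substituent, and O5 links C4 to C6. The heterocycle is five-membered and holds one oxygen, two nitrogens and two carbons. The reactant as drawn has no formal charges.

The reaction as drawn is `C[c:4]1[n:1][n:3](-c2cccc(-c3ccncc3)c2)[c:6](=O)[o:5]1>>C[C:4]#[N+:1][N-:3]c1cccc(-c2ccncc2)c1.O=[C:6]=[O:5]`. Read from left to right, the ring opens at two places and gives two molecules. The bonds that break are C4-O5 and N3-C6, and they flank C6-O5, so this unit departs with the exocyclic oxygen as carbon dioxide, `O=[C:6]=[O:5]`. C6-O5 rises to a double bond, and C6 then has two double bonds to oxygen. The atoms C4, N1 and N3 stay connected as an open chain, with the methyl group at one end and the aryl group at the other: this is the nitrile imine `C[C:4]#[N+:1][N-:3]c1cccc(-c2ccncc2)c1`. C4-N1 is a double bond in the ring as commonly drawn and a triple bond in this product. N1-N3 is drawn single on both sides of the arrow, and the product carries a formal positive charge on N1 and a formal negative charge on N3. The methyl group and the aryl group are drawn alike on both sides.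

How high is the barrier to this cleavage? Energies are electronic, at B3LYP-D3(BJ)/def2-SVP; the barrier is counted from the minimum at the reactant end of the path; each number in a solvent rests on single points at the gas-phase geometries and is set against the gas phase; 0.5 kcal/mol or less counts as about the same. The calculation gives a barrier of 53.8 kcal/mol in the gas phase for the cleavage. For acetonitrile, the conductor-like model lowers the barrier by 4.2 kcal/mol; SMD lowers it by 4.0 kcal/mol. For toluene, the conductor-like model lowers the barrier by 2.2 kcal/mol; SMD lowers it by 2.0 kcal/mol. Acetonitrile leaves the barrier 2.0 kcal/mol below where toluene leaves it, both in the conductor-like model. Charges are IAO charges. The labelled atoms are the ring atoms C4, N1, N3, C6 and O5; at them C4-O5 and N3-C6 break, C6-O5 rises to a double bond, and C4-N1 becomes the triple bond of the nitrile imine. The labelled atoms bear about as much charge, whatever its sign, at the transition state as at the reactant end of the path. Take 100 steps computed alike whose labelled atoms bear about as much charge, signs aside, at the transition state: acetonitrile in the conductor-like model lowers the barrier in 46 of them, leaves it about the same in 36 and raises it in 18; this step is among the 46 with the lower barrier; in SMD acetonitrile lowers this step's barrier.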